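`S1[C@H:6]([N:5]2[CH2:3][CH2:2][CH2:7][CH2:4][CH2:1]2)N(c2cc3c(c(C)cc(=O)[nH]3)cc2)C(=O)C1`

The part that moves is the saturated ring C1-C4-C7-C2-C3-N5, tied to the rest of the molecule through the bond N5-C6: `S1[C@H:6]([N:5]2[CH2:3][CH2:2][CH2:7][CH2:4][CH2:1]2)N(c2cc3c(c(C)cc(=O)[nH]3)cc2)C(=O)C1`. C1 and C3 flank N5, and C4, C7 and C2 complete the loop, each carbon a plain methylene. C6 carries sulfur and the lactam nitrogen of its own ring, and further out sits the quinolinone with its methyl group. The step is a piperidine ring leaving its chair. From the chair the ring moves to a twist-boat. C6 on N5 is equatorial in the starting chair. The source of energies and structures is OrbMol v2 (a neural network potential).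

The forecaster began from the familiar cost of moving a cyclohexane chair up to its barrier and on to the twist-boat, then took a little off both figures, reasoning that N5 has a lone pair in place of a hydrogen, carries less torsional strain in its bonds, and can adjust its shape as the ring moves. Next came C6, a crowded carbon that the forecaster pictured with little axial trouble but pressed against the hydrogens on C1 and C3. Its orientation also seemed to let the lone pair on N5 donate into the carbon-sulfur antibonding orbital. The twist-boat, the forecaster reasoned, might ease the crowding around C1 and C3 while weakening that alignment, leaving those effects to cancel. C6 could rotate to adapt, and the quinolinone and its methyl group looked like spectators, while the remote carbons C4, C7 and C2 carried only hydrogens and disturbed nothing. The call was a barrier a little under the cyclohexane value and an uphill twist-boat at a little under its familiar cost.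

The potential imitates ωB97M-V with def2-TZVPD. On to the results, taken along the path from the chair. Counting starts at the starting minimum, in gas-phase electronic energy. The path passes through a saddle point 11.0 kcal/mol above the start. The path was followed from a single starting conformer. The forecast of 9.6 kcal/mol for the barrier proved 1.4 kcal/mol too low. The end lies 5.5 kcal/mol above the start. That leaves 5.5 kcal/mol for the reverse step. The guess of 4.6 kcal/mol for end minus start was 0.9 kcal/mol too low. The total pucker of the ring is 0.57 Å in the chair, 0.59 Å in the transition state and 0.78 Å in the twist-boat. The angle sum at N5 reads 337° at the saddle point, against about 340° in the chair and about 340° in the twist-boat. This is the first leg of a ring inversion; the way on to the other chair was not computed.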